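You are sitting in the forecaster's seat today. You can see the structures, the bonds that change, the level and the medium. You cannot see a single number of the calculation. Here is the reaction as drawn: `C[CH2:2][C@H:8](CC(F)F)[N+:9](C)(C)[O-:6]>>C/[CH:2]=[CH:8]/CC(F)F.C[N:9](C)[OH:6]`.

What can you read off it? C8 carries the nitrogen N9, and N9 carries two methyl groups and the oxygen O6. The drawing puts a formal positive charge on N9 and a formal negative charge on O6. C8 also bears the difluoroethyl group, and its neighbour C2 bears a methyl group and the hydrogen H2. Compare the two sides and you find that H2-C2 breaks, C8-N9 breaks and H2-O6 forms. Between C2 and C8, the single bond rises to a double bond. The right side holds two molecules, the alkene `C/C=C/CC(F)F` and `CN(C)O`.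

The step drawn here, read from left to right, is a Cope elimination.

What would somebody make of this with no computer at hand? The forecaster reasoned that O6 would act as an internal base and pull H2 off C2. It reasoned that the electrons left on C2 would form the new double bond to C8 as C8-N9 broke. The forecaster pictured all of this happening in one concerted, cyclic arrangement. How high should the barrier be? The forecaster assumed that this elimination would need temperatures well above ambient, and it inferred its barrier from that. What should the transition state look like? The forecaster expected the hydrogen to be in mid-transfer, with H2-O6 still clearly stretched. C8-N9 should be lengthened well beyond a single bond and still not severed. The forecaster concluded that the transition state would be central, neither early nor late.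

Now leave the seat and open the calculation. How high is the climb? The level is PBE0-D3(BJ)/def2-TZVP//B3LYP-D3(BJ)/def2-SVP in the gas phase, the energies are given in free energy (harmonic, 1 M) and a barrier is counted from the minimum at the reactant end of the path, unless something else is named. The barrier in free energy (harmonic, 1 M) above the minimum at the reactant end of the path in the gas phase, always with the saddle point and the minima on both sides as optimised at B3LYP-D3(BJ)/def2-SVP, comes to 10.8 kcal/mol at B3LYP-D3(BJ)/def2-SVP, 13.4 kcal/mol at B3LYP/6-31G(d), 21.2 kcal/mol at M06-2X/6-31G(d), 15.5 kcal/mol at ωB97X-D/def2-SVP and 15.0 kcal/mol at PBE0-D3(BJ)/def2-TZVP. The blind forecast of 30.0 kcal/mol for the barrier in free energy (harmonic, 1 M) above the minimum at the reactant end of the path at PBE0-D3(BJ)/def2-TZVP//B3LYP-D3(BJ)/def2-SVP in the gas phase proved 15.0 kcal/mol too high.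

What about the two ends of the path? Here the calculation has a reaction energy of -7.9 kcal/mol between the minima at the two ends of the path, in free energy (harmonic, 1 M) at PBE0-D3(BJ)/def2-TZVP//B3LYP-D3(BJ)/def2-SVP in the gas phase. Is there a stop on the way? The path has a single stage.

Next, the geometry. Begin with the carbon that gives up its hydrogen: the path opens with an H2-C2 distance of 1.10 Å at the reactant end of the path and passes through an H2-C2 distance of 1.31 Å at the transition state. Now take the hydrogen's new partner. The path closes with an H2-O6 distance of 0.97 Å at the product end of the path. The optimised saddle point has an H2-O6 distance of 1.29 Å at the transition state. The forecast of 1.25 Å for H2-O6 proved 0.04 Å too short, which counts as a hit.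

On to the nitrogen. The computed structures give a C8-N9 distance of 1.55 Å at the reactant end of the path and then a C8-N9 distance of 2.13 Å at the transition state. The forecast of 2.05 Å for C8-N9 proved 0.08 Å too short, which counts as a hit.

Lengths are one measure, and the electrons offer another. Charges are IAO charges and bond orders are Wiberg bond orders in the IAO basis, at B3LYP-D3(BJ)/def2-SVP. Turn to O6 and N9, the two atoms that carry formal charges in the drawing. The reactant holds O6 with a charge of -0.70 e at the reactant end of the path and N9 with a charge of 0.28 e. The transition state holds O6 with a charge of -0.49 e at the transition state and N9 with a charge of 0.11 e.

And the bonds themselves? For the hydrogen in transit, you find a bond order of 0.49 for H2-C2 and a bond order of 0.40 for H2-O6. The bond order of C8-N9 at the transition state, 0.38, is smaller than that of H2-C2, 0.49. Between the two carbons, the calculation shows a bond order of 1.33 for C2-C8 at the transition state.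

How far has each bond come? H2-C2 has made 47% of its change in bond order. On the oxygen side, H2-O6 has made 45% of its change in bond order. Along the path H2-C2 and H2-O6 change together, and at the transition state, H2-C2 and H2-O6 are about equally far along. For the bond to nitrogen, C8-N9 has made 57% of its change in bond order at the transition state. On average the three forming and breaking bonds stand at 50% of their change in bond order, and the calculation adds a synchronicity of 0.93 at the transition state. The blind forecast that the transition state would be central holds: the transition state is central.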